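Groups at the reacting atoms, read off `COC(=O)[CH:3]=[N+:8]=[N-:6].CC[C:4](C)=[S:2]>>CC[C@:4]1(C)[N:6]=[N:8][C@H:3](C(=O)OC)[S:2]1`: C3 carries one hydrogen and the methyl ester group, and a chain of two nitrogens hangs on it, with the formal positive charge on N8 and the formal negative charge on the terminal N6. C4 is the carbon of the thiocarbonyl group, double-bonded to S2, and it carries a methyl group and an ethyl group. S2 has no other substituent.

The step drawn here, read from left to right, is a 1,3-dipolar cycloaddition of a diazo compound to a thiocarbonyl group.

Two bonds form: C3-S2 joins the carbon end of the diazo chain to sulfur, and N6-C4 joins its nitrogen end to the thiocarbonyl carbon. C3-N8 drops to a single bond, and S2-C4 drops to a single bond. New in `CC[C@:4]1(C)[N:6]=[N:8][C@H:3](C(=O)OC)[S:2]1` is a ring of five atoms with no formal charges. C3 now bears its hydrogen, its ester group, S2 and N8; C4 bears its methyl and ethyl groups, S2 and N6. Both carbons are drawn as stereocentres.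

Counted from the separated molecules: electronic energies, gas phase, geometries from B3LYP-D3(BJ)/def2-SVP throughout. +4.0 kcal/mol: by so much this step's barrier moves from B3LYP-D3(BJ)/def2-SVP, 5.0 kcal/mol, to B3LYP-D3(BJ)/def2-TZVP, 9.0 kcal/mol. In its class, 47 steps computed alike, the same change comes to +3.5 kcal/mol in the median and to between +2.3 kcal/mol and +4.1 kcal/mol in eight of ten: this step lies inside that span. The barrier at B3LYP-D3(BJ)/def2-TZVP of a next step computed alike is estimated by its barrier at B3LYP-D3(BJ)/def2-SVP with the class's median added, give or take 1.2 kcal/mol: no fewer than eight of ten counted steps lay within the allowance. This step's own barriers, 5.0 kcal/mol at B3LYP-D3(BJ)/def2-SVP and 9.0 kcal/mol at B3LYP-D3(BJ)/def2-TZVP, differ by 4.0 kcal/mol; once the median is added the distance is 0.5 kcal/mol (the sum: 8.5 kcal/mol): within the allowance. This step belongs to the 47 steps counted.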